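How far does the barrier of this step depend on the kind of calculation behind it, and what should I allow for on the next one of its kind: `[H]/N=[CH:1]/[CH2:3][NH:5][NH:4]C>>[NH:5]=[CH2:3].[H]/N=[CH:1]/[NH:4]C`?

Start with what has to be made and broken: N4-C1 has to form, while C3-C1 and N5-N4 have to break. In this step a carbon-nitrogen bond forms, a carbon-carbon bond breaks, a nitrogen-nitrogen bond breaks and a carbon-nitrogen single bond becomes a double bond; the steps of its class, steps that start from one molecule, taken from a public data set and computed anew, all share this pattern of bonds between the same elements. For the class it counts which bonds change and which of them share an atom, nothing else in the molecule; no member has more than 9 non-hydrogen atoms.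

Now read the reactant along its open chain. At one end stands an imine: the nitrogen, which bears a hydrogen, is double-bonded to C1, and C1 bears one hydrogen of its own. C1 is bonded to C3, a methylene carbon. C3 carries N5, and N5 is bonded to N4, so the middle of the chain is a hydrazine unit with one hydrogen on each of its two nitrogens. N4 also bears the methyl group that ends the chain. C3 and N5 stand between C1 and N4 along the chain. C1, C3, N5 and N4 are the reacting atoms, and at the saddle point they form a ring of four atoms. One molecule gives two. The first product is methanimine, in which C3-N5 rises to a double bond, with two hydrogens on C3 and one on N5. The second is an amidine, in which the new bond N4-C1 joins the methyl-bearing nitrogen N4 to the imine carbon C1.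

Barriers from the minimum at the reactant end of the path, in electronic energy, in the gas phase, on geometries optimised at B3LYP-D3(BJ)/def2-SVP. This step's barrier is 62.7 kcal/mol at B3LYP-D3(BJ)/def2-SVP and 67.3 kcal/mol at ωB97M-V/def2-TZVP: it moves by +4.6 kcal/mol. Among the 57 steps of its class computed alike the median move is +5.7 kcal/mol; between +2.3 kcal/mol and +7.6 kcal/mol lie eight of ten: this step lies inside that span. Take the barrier at B3LYP-D3(BJ)/def2-SVP of a next step computed alike and add the median of its class; the barrier at ωB97M-V/def2-TZVP should lie within 3.4 kcal/mol of that: the sum lay that near in eight of ten or more of the steps counted. If nothing is added, this step's barrier at B3LYP-D3(BJ)/def2-SVP is 4.6 kcal/mol off the one at ωB97M-V/def2-TZVP; once the median is added the distance is 1.1 kcal/mol (the sum: 68.4 kcal/mol): within the allowance. This step is itself among the 57 steps counted.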